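`CC[N-:7]/[N+:8](C)=[N:1]/C.FC(F)(F)[C:5]#[CH:4]>>CC[N:7]1[N:8](C)[N:1](C)[C:5](C(F)(F)F)=[CH:4]1`

`CC[N-:7]/[N+:8](C)=[N:1]/C.CS[C:5]#[CH:4]>>CC[N:7]1[N:8](C)[N:1](C)[C:5](SC)=[CH:4]1`

The pair shown is made of two reactions of a single class: each time, from left to right as drawn, a 1,3-dipolar cycloaddition of an azimine to an alkyne.

Note to self: the azimine is common to the trifluoromethyl member and the methylthio member, and so is the alkyne end C4 with its hydrogen. Each left-hand side holds two separate molecules. One is the azimine, a chain of three nitrogens with N8 in the middle: N7 carries the ethyl group and the formal negative charge, N8 a methyl group and the formal positive charge, N1 a methyl group. The other is the alkyne, with its triple bond C5-C4. Each right-hand side is one uncharged molecule, a five-membered ring of N7, N8, N1, C5 and C4. Two bonds are new there: N1-C5 and N7-C4. N1-N8, double on the left, drops to a single bond. C5-C4, triple on the left, is a double bond on the right. No pair of atoms bonded on the left is left unbonded on the right.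

The changed group is the one on C5: in the trifluoromethyl member a trifluoromethyl group, joined through its carbon; in the methylthio member a methylthio group, joined through its sulfur. On each side of both reactions it sits directly on C5, an atom whose bonds change.

Right-hand side less left-hand side, taken between the separate, relaxed molecules of the two sides: that is either member's reaction energy; the four numbers rest on the structures optimised at B3LYP-D3(BJ)/def2-SVP; only the level changes; the reaction energies stay electronic and in the gas phase; which member has the lower, that is the more negative, reaction energy is said only for differences above 1.0 kcal/mol. At B3LYP/def2-SVP, -53.8 kcal/mol is computed as the reaction energy of the trifluoromethyl member, -48.4 kcal/mol as that of the methylthio member, so that the trifluoromethyl member lies 5.4 kcal/mol lower. The trifluoromethyl member's reaction energy at B3LYP-D3(BJ)/def2-SVP amounts to -62.0 kcal/mol, the methylthio member's to -57.3 kcal/mol; the two differ by 4.7 kcal/mol, with the trifluoromethyl member the lower. Run the methylthio member's reaction forwards and the trifluoromethyl member's backwards, on paper: the energy of that exchange is the methylthio member's reaction energy less the trifluoromethyl member's. From B3LYP/def2-SVP to B3LYP-D3(BJ)/def2-SVP, -8.2 kcal/mol is the shift of the trifluoromethyl member's reaction energy and -8.9 kcal/mol that of the methylthio member's: the difference goes from +5.4 kcal/mol to +4.7 kcal/mol, a change of 0.7 kcal/mol. In this class, where 590 pairs of 390 reactions are counted, this change of level shifts a reaction energy by 8.0 kcal/mol and the difference within a pair by 0.5 kcal/mol, median sizes; in eight pairs out of ten the difference changes by at most 0.9 kcal/mol; ranking is possible at B3LYP/def2-SVP for 477 pairs: at B3LYP-D3(BJ)/def2-SVP the ranking comes out the same in 439, opposite in none, too close to call in 38; this pair was itself counted for the class. On a further pair from this class, no correction is applied: the difference at B3LYP/def2-SVP is taken over at B3LYP-D3(BJ)/def2-SVP, and eight times out of ten that misses by 0.9 kcal/mol or less; the ranking is kept in 439 of 477 ranked pairs; for a single reaction energy the median shift is 8.0 kcal/mol: at least twice a difference's 0.5 kcal/mol; what is measured is the change of level, not the error of either level. In this pair the difference changes by 0.7 kcal/mol, within the rule's 0.9 kcal/mol; at B3LYP/def2-SVP as at B3LYP-D3(BJ)/def2-SVP, the lower reaction energy belongs to the trifluoromethyl member.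

How often such an estimate holds was counted on some computed cases of the class; for further cases it may hold less often.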